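Which bonds have to be made and broken in `O=[C:5]1[CH2:6]/[C:8](=C\c2ccoc2)[O:9]1>>O=[C:5]=[O:9].C(c1ccoc1)=[C:8]=[CH2:6]`, and what barrier does the step carry?

As drawn, from left to right, this step is a loss of carbon dioxide from a 4-alkylidene beta-lactone to an allene.

C6-C5 and O9-C8 have to break, and those are the two bonds lost. No new bond joins atoms that stand apart in the reactant. The other two changes lie in bonds already there: C6-C8 rises to a double bond, and so does C5-O9.

Now take the reactant atom by atom. Its ring has four atoms: C5, C6, C8 and O9. C5 is the carbonyl carbon of the lactone; it holds an oxygen by a double bond outside the ring, and its ring neighbours are C6 and O9. C6 is a methylene carbon between C5 and C8. C8 has C6 and O9 as ring neighbours and, outside the ring, a double bond to an unlabelled carbon. That carbon bears one hydrogen and a furan ring, attached at a ring carbon next but one to the furan oxygen. This outer double bond and the furan ring are drawn alike on both sides of the arrow.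

On the right the four-membered ring is gone and two molecules stand in its place. One is carbon dioxide, `O=[C:5]=[O:9]`, in which C5 bears two double bonds to oxygen, one of them to O9. The other is the allene `[CH2:6]=[C:8]=Cc1ccoc1`: C8 bears two double bonds and no oxygen, one to C6, which keeps its two hydrogens, and the other to the carbon carrying the furan ring.

Gas phase, electronic energies, barriers from the reactant at its lowest located minimum; the geometries come from B3LYP-D3(BJ)/def2-SVP.

The barrier of this step: 53.3 kcal/mol at M06-2X/def2-TZVP; 51.9 kcal/mol at ωB97M-V/def2-TZVP; the move, -1.4 kcal/mol.

In its class, 39 steps computed alike, the same change comes to -1.1 kcal/mol in the median and to between -1.4 kcal/mol and -0.8 kcal/mol in eight of ten: this step lies at the lower edge of that span.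

In eight of ten or more of these steps the class's median, added to the barrier at M06-2X/def2-TZVP, gave the barrier at ωB97M-V/def2-TZVP to within 0.3 kcal/mol: on a next step of the class computed alike allow for that much.

For this step too the sum came within the allowance: 52.2 kcal/mol, 0.3 kcal/mol from its barrier at ωB97M-V/def2-TZVP; without the median added the miss is 1.4 kcal/mol; this step is itself among the 39 steps counted.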